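The forecaster could see the structures, the bonds that change, the level and the medium; it could see no number from the calculation. The step as drawn: `COc1ccc([S@:2](=O)[O:8][C:6](C)(C)[C:9]#[CH:1])cc1>>COc1ccc([S@@:2](=O)([CH:1]=[C:9]=[C:6](C)C)=[O:8])cc1`. The step drawn here, read from left to right, is a [2,3] rearrangement of a propargyl sulfinate to an allenyl sulfone.

Reading the left side: S2 carries the para-methoxyphenyl group, a doubly bound oxygen and O8, and O8 links S2 to C6. C6 bears two methyl groups and C9, and C9 is triple-bonded to the terminal carbon C1. On the right side S2 is bonded to C1 and no longer reaches C6 through O8. So C1-S2 forms and C6-O8 breaks. In the drawing, C9-C6 rises to a double bond and O8-S2 rises to a double bond, while C1-C9 goes from triple to double. The reacting atoms S2, O8, C6, C9 and C1 form a ring of five atoms at the transition state.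

The forecaster reasoned that the two methyl groups would leave the departing carbon-oxygen bond weak. It thought the para-methoxyphenyl group would help the forming carbon-sulfur bond by feeding the sulfur lone pair. The forecaster expected the sulfone to be strongly favoured, so the transition state should not be late. The forecaster reasoned that advanced bond breaking would keep the transition state central. One would expect a long carbon-sulfur distance and a clearly stretched carbon-oxygen distance at that point. The forecaster expected a barrier suited to a reaction running at or slightly above room temperature.

Now the height of the step. The level is ωB97M-V/def2-TZVP//B3LYP-D3(BJ)/def2-SVP in the gas phase and the energies are given in free energy (harmonic, 1 atm), unless something else is named; a barrier is counted from the reactant at its lowest located minimum. Over the levels tried, the barrier in free energy (harmonic, 1 atm) above the reactant at its lowest located minimum in the gas phase, always with the saddle point and the minima on both sides as optimised at B3LYP-D3(BJ)/def2-SVP, comes to 30.8 kcal/mol at B3LYP-D3(BJ)/def2-SVP, 29.9 kcal/mol at M06-2X/def2-TZVP, 32.5 kcal/mol at ωB97X-D/def2-SVP, 26.5 kcal/mol at ωB97X-D/def2-TZVP and 27.5 kcal/mol at ωB97M-V/def2-TZVP. The blind forecast of 24.0 kcal/mol for the barrier in free energy (harmonic, 1 atm) above the reactant at its lowest located minimum at ωB97M-V/def2-TZVP//B3LYP-D3(BJ)/def2-SVP in the gas phase came out 3.5 kcal/mol too low. For the whole step the calculation has a reaction energy in free energy (harmonic, 1 atm) between the separate, relaxed molecules of the two sides at ωB97M-V/def2-TZVP//B3LYP-D3(BJ)/def2-SVP in the gas phase that comes to -13.9 kcal/mol.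

What does a surrounding medium do to the climb? Going from the gas phase to the SMD (solvation model based on density) continuum model of acetonitrile at B3LYP-D3(BJ)/def2-SVP, in electronic energy, lowers the barrier, counted from the reactant at its lowest located minimum, by 2.2 kcal/mol. For the other medium on the same model, going from the gas phase to the SMD (solvation model based on density) continuum model of toluene at B3LYP-D3(BJ)/def2-SVP, in electronic energy, lowers the barrier, counted from the reactant at its lowest located minimum, by 1.1 kcal/mol.

On to the geometry. The optimised saddle point has a single imaginary frequency of 259i cm-1. The breaking bond starts from a C6-O8 distance of 1.45 Å at the reactant end of the path, and the saddle point shows a C6-O8 distance of 1.62 Å at the transition state. The forecast of 2.12 Å for C6-O8 came out 0.50 Å too long. On the forming side, the same structure has a C1-S2 distance of 2.03 Å. The forecast of 2.50 Å for C1-S2 came out 0.47 Å too long. The new bond ends up at a C1-S2 distance of 1.81 Å at the product end of the path.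

How far has each bond come, and where does the charge go? Charges are IAO charges and bond orders are Wiberg bond orders in the IAO basis, at B3LYP-D3(BJ)/def2-SVP. The saddle point carries a C1-S2 bond order of 0.52 at the transition state and a C6-O8 bond order of 0.67. Around these two stand a C9-C6 bond order of 1.14, an O8-S2 bond order of 0.86 and a C1-C9 bond order of 2.20. For the charges, the calculation places 1.24 e on S2 at the reactant end of the path and 1.60 e on S2 at the transition state. Beside that stand -0.22 e on C1 at the reactant end of the path and -0.32 e on C1 at the transition state, then -0.57 e on O8 at the reactant end of the path and -0.65 e on O8 at the transition state.

Which bond carries the motion over the saddle point? C1-S2 makes up 68% of the stretching of the two forming and breaking bonds in the imaginary mode, and C6-O8 makes up 32% of the stretching of the two forming and breaking bonds in the imaginary mode. Along the path the bonds change in one stage, and along the path C6-O8 lags behind C1-S2. In terms of progress, C1-S2 has covered 69% of the way to its product bond order at the transition state, and C6-O8 has covered 25% of the way to its product bond order. The two forming and breaking bonds have made 47% of their change in bond order on average. The blind forecast that the transition state would be central holds: the transition state is central.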